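Looking at `C(#C)c1ccc(cc1)/C=N/NC(N/N=C/c1ccc([C:7]#[CH:2])cc1)=N.C1CCCCC1[N:5]=[N+:1]=[N-:6]>>C(=N\N/C(=N\[H])N/N=C/c1ccc(-[c:7]2[cH:2][n:5]([n:1][n:6]2)C2CCCCC2)cc1)/c1ccc(C#C)cc1`, the forecaster reasoned that this alkyne should not be strongly activated. This is a cycloaddition of an azide to a terminal alkyne that gives the 1,4-triazole. In the drawing, C2 carries the alkyne hydrogen and C7 carries the aryl ring. N5 carries the cyclohexyl group, N1 is the central azide nitrogen and N6 is the terminal one. Two bonds form, C2-N5 and C7-N6.

The forecaster thought that the para hydrazone arm would be only mildly polarising, and it expected an electronic demand close to that of a simple aryl alkyne. It reasoned that the azide and the alkyne would both have to bend, and it expected this distortion cost to dominate the barrier. It expected little polar assistance. The forecaster assumed that contact between the partners would be lost at the saddle point, and it expected this to add to the barrier.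

The forecaster reasoned that the strong exothermicity of triazole formation would favour a fairly early transition state, and it expected both forming bonds to be long there. It expected the two bonds to form nearly synchronously with modest asymmetry. The forecaster reasoned that the terminal position of C2 would let N5 approach closely despite the cyclohexyl group. It thought that the aryl ring on C7 would stabilise developing character at that carbon, and it reasoned that C7-N6 would stay slightly longer than C2-N5. The forecaster judged that the unhindered terminal N6 would limit that difference. The forecaster was given the structures, the bonds that change, the method and the questions, but no number.

The geometries and energies come from OrbMol v2, which is a neural network potential. The potential imitates ωB97M-V/def2-TZVPD. A small network trained on related steps at the potential's target DFT level corrected geometries and energies alike. Counting starts at the complex of both partners, with gas-phase electronic energy.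

Now the height of the step. The cycloaddition comes out with an activation barrier of 23.3 kcal/mol. The blind forecast of 23.0 kcal/mol for the barrier turned out 0.3 kcal/mol too low. For the step as a whole, the calculation reports an energy change of -72.0 kcal/mol from the first minimum to the last. The start is one located arrangement of the partners, in one conformer, which need not be the lowest.

Next come the bonds themselves. Charges and Wiberg bond orders are those of GFN2-xTB. The alkyne and azide units carry a C2-C7 bond order of 2.54 in the transition state, an N5-N1 bond order of 1.48 and an N1-N6 bond order of 2.09. In the product, the new ring has C2-N5 measuring 1.35 Å at the product end of the path and a C7-N6 distance of 1.36 Å at the product end of the path.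

The saddle point gives the new bond between C2 and N5 a C2-N5 bond order of 0.27 at the transition state and a C2-N5 distance of 2.09 Å in the transition structure. The forecast of 2.15 Å for C2-N5 was 0.06 Å too long. The partner bond between C7 and N6 has a C7-N6 bond order of 0.23 and a C7-N6 distance of 2.22 Å in the transition state. The forecast of 2.20 Å for C7-N6 ended up 0.02 Å too short.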